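The forecaster could see the structures and the bonds that change, and it could see no number from the calculation. The reaction as drawn is `Br[c:3]1[cH:8][cH:5]o[cH:4]1.FC[CH:1]=[O:6]>>FC[C@H:1]1[C@H:5]2O[C@H:4]([C:3](Br)=[CH:8]2)[O:6]1`. As drawn, from left to right, this step is a hetero-Diels-Alder reaction of a diene with a heterodienophile. Partner A is `Br[c:3]1[cH:8][cH:5]o[cH:4]1`, which bears C3, C4, C5 and C8, and partner B is `[O:6]=[CH:1]CF`, which bears C1 and O6.

Read the drawing the way you would read any scheme. The ring oxygen of partner A is bonded to both C4 and C5. Bromine stands on C3, and C8 links C3 to C5. Partner B is an aldehyde with a fluoromethyl group on C1. Two bonds form, C5-C1 and C4-O6, and a new ring of six atoms closes through C1, O6, C4, C3, C8 and C5. The ring oxygen stays on as a bridge between C4 and C5. In the same step C1-O6 drops to a single bond, C8-C3 rises to a double bond, and C5-C8 and C3-C4 drop to single bonds.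

The forecaster reasoned that C5 would act as the nucleophilic end of the ring and would reach for the electrophilic carbon C1. It thought the fluoromethyl group would make C1 more electrophilic still. It reasoned that the carbonyl oxygen would be the weaker attacker at C4, so C4-O6 should trail the carbon-carbon bond. The forecaster expected both distances to stay open at the transition state, with C4-O6 the longer one. It argued that the ring would have to give up the stability it has when intact. It expected a carbonyl group with no activation to be a poor partner, and it expected the joining of two molecules to cost entropy. The forecaster concluded that these costs would push the free-energy barrier up. The forecaster judged that the two sides of the reaction would lie near each other in free energy, and it expected the transition state to stand around the middle of the path.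

Now the calculation. The transition state has a single imaginary frequency of 519i cm-1, and the path runs in one stage.

The carbon-carbon contact is the place to start. The optimised structure has a C5-C1 distance of 1.88 Å at the transition state. The forecast of 2.05 Å for C5-C1 is 0.17 Å longer than the calculated value. The finished bond stands at a C5-C1 distance of 1.57 Å at the product end of the path.

Next is the carbon-oxygen contact, where the same structure shows a C4-O6 distance of 2.02 Å at the transition state. The forecast of 2.30 Å for C4-O6 is 0.28 Å longer than the calculated value. The finished bond has a C4-O6 distance of 1.44 Å at the product end of the path.

Distances tell only part of the story, so the bonds themselves come next. By bond order is meant the Wiberg bond order in the IAO basis, by charge the IAO charge, at B3LYP-D3(BJ)/def2-SVP. The two new bonds carry a bond order of 0.58 for C5-C1 at the transition state and a bond order of 0.36 for C4-O6. Around the old ring the calculation has a bond order of 1.57 for C8-C3, a bond order of 1.20 for C5-C8 and a bond order of 1.22 for C3-C4. The carbonyl stands at a bond order of 1.35 for C1-O6. C5-C1 has covered 61% of the way to its product bond order, and C4-O6 has covered 39% of the way to its product bond order. On average the two forming bonds stand at 50% of their change in bond order, with a synchronicity of 0.79 at the transition state. The blind forecast that the transition state would be central holds: this is a central transition state.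

Charge also moves between the two molecules: partner A has given up 0.29 e of charge at the transition state, and partner B has taken up 0.29 e of charge at the transition state. On the orbitals, the gap from the HOMO of partner A to the LUMO of partner B at B3LYP-D3(BJ)/def2-SVP, 5.2 eV, is smaller than the gap from the HOMO of partner B to the LUMO of partner A at B3LYP-D3(BJ)/def2-SVP, 7.3 eV.

That leaves the price of the step. Here the level is ωB97M-V/def2-TZVP//B3LYP-D3(BJ)/def2-SVP in the gas phase, energies are told in free energy (harmonic, 1 atm) and a barrier is measured from the separated molecules, save where something else is named. The 27.6 kcal/mol of electronic energy to distort partner A, the 18.7 kcal/mol of electronic energy to distort partner B and the electronic interaction energy of -27.2 kcal/mol between them add up to the barrier of 19.1 kcal/mol in electronic energy above the separated molecules at B3LYP-D3(BJ)/def2-SVP in the gas phase. The step as a whole comes with a 14.6 kcal/mol reaction energy at ωB97M-V/def2-TZVP//B3LYP-D3(BJ)/def2-SVP in the gas phase, in free energy (harmonic, 1 atm), between the separate, relaxed molecules of the two sides. At this level the product lies higher in free energy, relative to the separated reactants, than the forecaster expected. The climb itself comes out as a barrier of 37.1 kcal/mol at ωB97M-V/def2-TZVP//B3LYP-D3(BJ)/def2-SVP in the gas phase, in free energy (harmonic, 1 atm), above the separated molecules. The blind forecast of 33.0 kcal/mol for the barrier in free energy (harmonic, 1 atm) above the separated molecules at ωB97M-V/def2-TZVP//B3LYP-D3(BJ)/def2-SVP in the gas phase lies 4.1 kcal/mol under the calculated value.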